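`c1(COc2ccc([S:1](=[O:12])(=O)[N:9]3[CH2:2][CH2:5][CH2:7][C@@:6]([OH:8])([CH3:11])[C@H:4]3[C:10](=O)NO)cc2)c(C)cc(C)cc1`

A sulfonyl group on N9, the hydroxamic acid carbon C10 on C4, and a hydroxyl O8 with a methyl C11 on C6 are the groups that sit beside the moving part.

`c1(COc2ccc([S:1](=[O:12])(=O)[N:9]3[CH2:2][CH2:5][CH2:7][C@@:6]([OH:8])([CH3:11])[C@H:4]3[C:10](=O)NO)cc2)c(C)cc(C)cc1`

The ring C2-C5-C7-C6-C4-N9 is what moves, and the sulfonyl group leads out to an aryl ether arm. No bond forms or breaks: this is a piperidine ring passing out of its chair. You asked: what does that departure cost? A forecast from the drawing comes first, then the calculation. The neural network potential OrbMol v2 provided both geometries and energies.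

The forecaster, given only the drawing and the motion, read N9 as fairly flat under its sulfonyl group, which eased torsion around it a little but held C10 roughly axial, clear of the sulfonyl oxygens. It took the start for a well-suited chair with C10 and O8 pointing to opposite faces, too far apart for the hydroxyl to reach the carbonyl on C10. Leaving that chair, it reasoned, meant crossing an eclipsed region around C7-C6-C4-N9, costly at a fully substituted C6 and a crowded C4, with C10 passing O8 and C11. The flattened nitrogen offset part of that cost, and it placed the barrier near that of a plain saturated ring, or a little under it. For the end point it began from the usual gap between twist-boat and chair and then took some off, as the closing C6-C4 torsion should let the hydroxyl on O8 donate a hydrogen bond to the carbonyl on C10. It also counted relief of the contact between O8 and the hydrogens on C2 and C5, mistakenly in the case of C2, whose hydrogens lie across the ring, out of reach of O8 in the chair. The sulfonyl and aryl ether arm it cast as a spectator.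

Now the calculation. The potential approximates ωB97M-V/def2-TZVPD. The two minima are a chair and a twist-boat. C11 on C6 is equatorial, O8 on C6 is axial and C10 on C4 is axial in the starting chair. Whether this chair is the lower of the two was not computed. Next, follow the hydroxyl hydrogen H8 on O8 and the sulfonyl oxygen O12 on S1. H8···O12 passes from 2.8 Å through 3.2 Å at the transition state to 2.3 Å. At the saddle point the total of the bond angles around N9 comes to 359°; it is about 360° in the chair and about 350° in the twist-boat. The group joined through S1-N9 turns as well, and a turn about C6-O8 comes with the motion.

The scale is gas-phase electronic energy, from the first minimum. The chair gives way over a 7.1 kcal/mol barrier. The path began from a single starting conformer. On the barrier the forecaster gave 9.5 kcal/mol, which is 2.4 kcal/mol too high. The step ends 1.5 kcal/mol above its start. The profile also gives 5.6 kcal/mol for the reverse step. For end minus start the forecast was 3.5 kcal/mol, 2.0 kcal/mol too high. Other ways out of this chair, and the other chair, were not computed.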